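Student: How high is the barrier for moving the acetyl group in `C=C=C(C=O)CC(C)=O` from the methylene carbon to the allene, and what does the saddle point look like?

Let me begin with what a forecaster had to work with. It had the two drawn structures, the list of bonds that change, and the method that was to be used. It had no energy, no length and no bond order. The whole step, with labels, is `C=[C:7]=[C:5](C=O)[CH2:9][C:8](C)=O>>C=[C:7]([C:8](C)=O)[C:5](C=O)=[CH2:9]`. In the reactant the acetyl carbon C8 is bonded to the methylene carbon C9. C9 is bonded to C5, which also carries the aldehyde group. C5 is doubly bonded to C7, the middle carbon of the allene. In the product `[CH2:9]=[C:5](C=O)[C:7](=C)[C:8](C)=O` the acetyl group stands on C7. So C8-C7 forms and C8-C9 breaks. C5-C9 rises to a double bond, and C7-C5 drops to a single bond. The reacting atoms C8, C9, C5 and C7 make up a ring of four atoms at the transition state.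

From these structures the forecaster reasoned that the acetyl carbon migrates across the three-carbon unit through a bridged arrangement. It pictured C8 at roughly equal distances from C9 and C7. The forecaster thought that the carbonyl oxygen could take up some of the electron deficiency or radical character that develops. The aldehyde group on C5 was expected to stabilise the three-carbon fragment by conjugation, and that should bring the barrier down somewhat. Against this, the forecaster argued that bridging two carbons separated by one atom should be costly, and that the partial bonds would have to be long and weak. The second double bond of the allene was expected to give only partial help. As to the lengths, the forecaster judged the product to be the more stable end, so it expected the forming distance to be slightly longer than the breaking one. The forecaster concluded that the two partial bonds would be alike in length, and it therefore guessed a central transition state.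

Now to the geometry that the optimisation delivers. The bond that has to go starts with C8-C9 measuring 1.53 Å at the reactant end of the path. At the saddle point the calculation finds C8-C9 measuring 2.12 Å at the transition state. On this distance, the forecast of 2.15 Å for C8-C9 was 0.03 Å too long, which counts as a hit. The new bond appears in the optimised structure as C8-C7 measuring 2.06 Å. The forecast of 2.30 Å for C8-C7 was 0.24 Å too long. When the step is over, the path closes with C8-C7 measuring 1.50 Å at the product end of the path.

Lengths alone do not tell how much bonding is left, and for that a convention is needed: by bond order is meant the Wiberg bond order in the IAO basis, by charge the IAO charge, at B3LYP-D3(BJ)/def2-SVP. The two bonds to the migrating carbon show a bond order of 0.36 for C8-C7 at the transition state and a bond order of 0.37 for C8-C9. Along the three-carbon unit the computed structure has a bond order of 1.28 for C5-C9 and a bond order of 1.29 for C7-C5. Expressed as progress, C8-C7 stands at 35% of its change in bond order, and C8-C9 stands at 62% of its change in bond order. For the pair, the two forming and breaking bonds have made 48% of their change in bond order on average. Concerning where the saddle point lies on the path, the blind forecast that the transition state would be central holds: the saddle point is central.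

That leaves your question about the height. A word on the bookkeeping: barriers are counted from the minimum at the reactant end of the path; unless something else is named they are given in electronic energy, in the gas phase, at ωB97M-V/def2-TZVP//B3LYP-D3(BJ)/def2-SVP. Across the whole step the two minima are linked by a reaction energy in electronic energy between the minima at the two ends of the path at ωB97M-V/def2-TZVP//B3LYP-D3(BJ)/def2-SVP in the gas phase that comes to -9.8 kcal/mol. The climb to the four-atom ring comes out as a barrier of 69.2 kcal/mol in electronic energy above the minimum at the reactant end of the path at ωB97M-V/def2-TZVP//B3LYP-D3(BJ)/def2-SVP in the gas phase. As for the energy, the blind forecast of 38.0 kcal/mol for the barrier in electronic energy above the minimum at the reactant end of the path at ωB97M-V/def2-TZVP//B3LYP-D3(BJ)/def2-SVP in the gas phase was 31.2 kcal/mol too low.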